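The bonds to be made and broken can be read straight off the drawing, `[H]/[N:8]=[CH:9]/[N:5](O)[CH2:6]C>>C[CH2:6][NH:8]/[CH:9]=[N:5]/O`: C6-N8 has to be made and C6-N5 has to be broken. This step is classed by the bonds that change in it: a carbon-nitrogen bond forms, a carbon-nitrogen bond breaks, a carbon-nitrogen single bond becomes a double bond and a carbon-nitrogen double bond becomes a single bond; the other members are steps that start from one molecule, taken from a public data set and computed anew, that share this pattern. The sorting looks at the changing bonds and at which of them share an atom, at nothing beyond in the molecule; the members hold up to 9 non-hydrogen atoms. The reactant is a small amidine, a chain of N5, C9 and N8 with C9 in the middle. At one end N5 bears a hydroxyl group and an ethyl group, tied on through the methylene carbon C6, and it holds C9 by a single bond. At the other end N8 carries one hydrogen and holds C9 by a double bond. C9 carries one hydrogen of its own. C6 carries two hydrogens and the methyl group that finishes the ethyl chain. Both structures are neutral as drawn, and neither holds a ring. The ethyl group changes nitrogen, and C6 is the atom that makes the change: it lets go of N5 and takes up N8 in the same step. At the saddle point the reacting atoms C6, N5, C9 and N8 form a ring of four atoms. Along the amidine chain the double bond changes place: N5-C9 rises to a double bond and C9-N8 drops to a single bond. In the product N8 bears the ethyl group and a hydrogen, while N5 bears the hydroxyl group as its sole substituent. Both barriers count from the minimum at the reactant end of the path, at B3LYP-D3(BJ)/def2-SVP, with geometries and harmonic frequencies of that level, as an ideal gas at 298.15 K and 1 atm; in this class one molecule passes through the saddle point. Zero-point energy, thermal enthalpy and entropy all change on the way up; the first two changes, and minus the temperature times the third, make the electronic barrier a free energy of activation. This step's barrier: 69.5 kcal/mol in electronic energy, 66.7 kcal/mol in free energy; the correction is -2.8 kcal/mol. By itself the entropy term is -0.1 kcal/mol: on one molecule's way to the saddle point, translation and nearly all rotation stay as they were. Among 76 steps of this class the correction runs from -3.2 kcal/mol to -0.7 kcal/mol in four cases of five, with -1.8 kcal/mol as its median; the step told here lies inside that range. Taking 1.8 kcal/mol off the electronic barrier of each of these steps gave the one in free energy to within 1.4 kcal/mol in at least four cases in five: the margin to keep. Applied here the rule yields 67.7 kcal/mol, the calculation 66.7 kcal/mol; that leaves 1.0 kcal/mol, which is inside the margin.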